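How high is the barrier when this ring starts to fold? Here is the molecule, with a urea on one side of its ring and an amide on the other: `FC(F)(F)c1c(ccc(N[C:1](=[O:5])[N:6]2[CH2:2][CH2:4][N:9]([CH2:3][CH2:7]2)[C:8](=[O:10])CCl)c1)Cl`. The step is a piperazine ring passing out of its chair. The ring runs C3-C7-N6-C2-C4-N9, with N6 and N9 facing each other across it and the carbons C2, C3, C4 and C7 as plain methylene links. N6 carries the urea carbonyl carbon C1, with oxygen O5 on it. The far nitrogen of that urea holds an aromatic ring bearing a chlorine and a trifluoromethyl group. N9 carries C8, with oxygen O10, the carbonyl of a chloroacetyl group. Every bond stays in place here, and the fold of the ring and the turn of these side groups are what we follow. The neural network potential OrbMol v2 yielded both energies and geometries. The drawing leaves some questions open. What shape does the ring reach? How far does the amide on N9 leave flat about C8-N9 at the top of the barrier? How much does the urea on N6 tilt about N6-C1 there? A chair lies at the start and a boat-like form at the end. The departure from flat about C8-N9 measures about 20° at the top of the barrier. The tilt about N6-C1, counted from flat, is about 0° at the top of the barrier. The potential stands in for ωB97M-V with def2-TZVPD. Now for the energies along this path, and where the step ends on that scale. Barriers start from the starting minimum, as gas-phase electronic energy. The path crosses a saddle point 5.5 kcal/mol above the start. The barrier belongs to one initial conformer. The step ends 1.1 kcal/mol above its start, and that end point carries a return barrier of 4.4 kcal/mol. This is the first leg of a ring inversion; the way on to the other chair was not computed.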